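Take the step `CO[C:5](C)=[C:6]=O.FC(F)(F)c1ccc([CH:2]=[O:4])cc1>>CO[C@:5]1(C)[C:6](=O)[O:4][C@H:2]1c1ccc(C(F)(F)F)cc1` and read it from left to right. The bonds to make are C5-C2 and C6-O4. Is anything broken outright? On the drawing nothing is, yet C5-C6 drops to a single bond and C2-O4 drops to a single bond. In the product, C5, C6, O4 and C2 make up a four-membered ring. C5 carries the methoxy and methyl groups, and C2 carries the hydrogen and the aryl ring with its trifluoromethyl group. The step drawn here, read from left to right, is a [2+2] cycloaddition of a ketene with a carbonyl compound to a beta-lactone.

Where do the structures for this step come from? The saddle point and the minima on both sides were optimised at B3LYP-D3(BJ)/def2-SVP, and every other level you meet today is a single point on those geometries. Here is what stays open. How high is the barrier, and how far does that number differ from level to level? And what does the reaction energy come to at each of them? One convention before any number: what follows is electronic energy at B3LYP-D3(BJ)/def2-SVP in the gas phase wherever nothing else is named, with each barrier counted from the separated molecules.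

What does the climb cost at the geometry's own level? The calculation finds an 8.5 kcal/mol barrier in electronic energy above the separated molecules at B3LYP-D3(BJ)/def2-SVP in the gas phase. For the whole step you get a reaction energy in electronic energy between the separate, relaxed molecules of the two sides at B3LYP-D3(BJ)/def2-SVP in the gas phase that comes to -39.7 kcal/mol.

Now take the other levels, one after another. Two of them share one basis set, and you can read those as a pair. What does the opening member of the pair show? Its saddle point comes out with a 14.6 kcal/mol barrier in electronic energy above the separated molecules at B3LYP/6-31G(d)//B3LYP-D3(BJ)/def2-SVP in the gas phase. The whole step there has a reaction energy in electronic energy between the separate, relaxed molecules of the two sides at B3LYP/6-31G(d)//B3LYP-D3(BJ)/def2-SVP in the gas phase that comes to -32.6 kcal/mol. Going from B3LYP-D3(BJ)/def2-SVP to B3LYP/6-31G(d)//B3LYP-D3(BJ)/def2-SVP, in electronic energy in the gas phase, raises the barrier, counted from the separated molecules, by 6.1 kcal/mol.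

And its partner? Here you read a 7.5 kcal/mol barrier in electronic energy above the separated molecules at B3LYP-D3(BJ)/6-31G(d)//B3LYP-D3(BJ)/def2-SVP in the gas phase. For the whole step you find a reaction energy in electronic energy between the separate, relaxed molecules of the two sides at B3LYP-D3(BJ)/6-31G(d)//B3LYP-D3(BJ)/def2-SVP in the gas phase that comes to -40.1 kcal/mol. Going from B3LYP-D3(BJ)/def2-SVP to B3LYP-D3(BJ)/6-31G(d)//B3LYP-D3(BJ)/def2-SVP, in electronic energy in the gas phase, moves the barrier, counted from the separated molecules, by 1.0 kcal/mol, which counts as about the same.

Turn now to the next level, which has a basis set of its own. What stands at the saddle point? You find a 15.3 kcal/mol barrier in electronic energy above the separated molecules at M06-2X/6-311+G(d,p)//B3LYP-D3(BJ)/def2-SVP in the gas phase. The step as a whole comes to a reaction energy in electronic energy between the separate, relaxed molecules of the two sides at M06-2X/6-311+G(d,p)//B3LYP-D3(BJ)/def2-SVP in the gas phase that comes to -41.1 kcal/mol. Going from B3LYP-D3(BJ)/def2-SVP to M06-2X/6-311+G(d,p)//B3LYP-D3(BJ)/def2-SVP, in electronic energy in the gas phase, raises the barrier, counted from the separated molecules, by 6.7 kcal/mol.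

The remaining two levels form a second pair, again with one basis set between them. At the opening member of this pair, the saddle point carries a 14.8 kcal/mol barrier in electronic energy above the separated molecules at ωB97M-V/def2-TZVP//B3LYP-D3(BJ)/def2-SVP in the gas phase. Over the whole step you have a reaction energy in electronic energy between the separate, relaxed molecules of the two sides at ωB97M-V/def2-TZVP//B3LYP-D3(BJ)/def2-SVP in the gas phase that comes to -42.4 kcal/mol. Going from B3LYP-D3(BJ)/def2-SVP to ωB97M-V/def2-TZVP//B3LYP-D3(BJ)/def2-SVP, in electronic energy in the gas phase, raises the barrier, counted from the separated molecules, by 6.3 kcal/mol.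

What about its partner? The saddle point there carries a 16.4 kcal/mol barrier in electronic energy above the separated molecules at ωB97X-D/def2-TZVP//B3LYP-D3(BJ)/def2-SVP in the gas phase. The whole step comes with a reaction energy in electronic energy between the separate, relaxed molecules of the two sides at ωB97X-D/def2-TZVP//B3LYP-D3(BJ)/def2-SVP in the gas phase that comes to -40.7 kcal/mol. Going from B3LYP-D3(BJ)/def2-SVP to ωB97X-D/def2-TZVP//B3LYP-D3(BJ)/def2-SVP, in electronic energy in the gas phase, raises the barrier, counted from the separated molecules, by 7.9 kcal/mol.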